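In `COC(=O)[CH:2]=[N+:5]=[N-:8].Fc1cc(F)cc(C[C:4]#[CH:9])c1>>COC(=O)[C@@H:2]1[N:5]=[N:8][C:4](Cc2cc(F)cc(F)c2)=[CH:9]1` the bonds that have to be made are C2-C9 and N8-C4. That drawing is the methoxycarbonyl member, and all four members of this series make those same two bonds. When I read a reaction like this, I take the diazo part as a row of three atoms, C2, N5 and N8, and the alkyne `[CH:9]#[C:4]Cc1cc(F)cc(F)c1` as a pair, C4 and C9. The two ends of the row meet the two ends of the pair. C2, the carbon of the diazo group, bonds to C9, the alkyne carbon that carries a hydrogen. N8, the outer nitrogen, bonds to C4, the alkyne carbon that carries the methylene link to the difluorophenyl ring.

Nothing on the drawing comes apart altogether. C2-N5 drops to a single bond. C9-C4 drops to a double bond. N5-N8 is drawn as a double bond on both sides of the arrow. In the drawing of the diazo compound N5 carries a plus charge and N8 a minus charge, and both are neutral in the product. The product ring has five members: C2, N5, N8, C4 and C9. At the transition state the reacting atoms form a ring of five atoms in all four members.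

The alkyne is the same throughout. What differs is the group on C2. The methoxycarbonyl member starts from `COC(=O)[CH:2]=[N+:5]=[N-:8]`, the hydrogen member from `[CH2:2]=[N+:5]=[N-:8]`, the acetyl member from `CC(=O)[CH:2]=[N+:5]=[N-:8]` and the methyl member from `C[CH:2]=[N+:5]=[N-:8]`. The group sits straight on C2, one of the reacting atoms, and it stays there in the product. In `C[C@H:2]1[CH:9]=[C:4](Cc2cc(F)cc(F)c2)[N:8]=[N:5]1` the ring carbon C2 carries the methyl group and one hydrogen, and in `Fc1cc(F)cc(CC2=CCN=N2)c1` the same carbon carries two hydrogens.

As drawn, the four fall into two pairs. The methoxycarbonyl and acetyl members put a carbonyl carbon right on C2. They differ in what else is bonded to that carbon: a methoxy oxygen in one, a methyl group in the other. The hydrogen and methyl members have no carbonyl group at all. C2 bears a hydrogen in place of the group in one and a plain carbon in the other. The optimised transition states of the methoxycarbonyl and acetyl members are s-trans, with the oxygen of the carbonyl group on the side of its bond to C2 away from the double bond C2-N5. Ring size gives no way of splitting the four, and neither do the atoms that take up the new bonds, which are C2 and N8 every time.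

What I want from a calculation is plain. How high is the climb to the transition state with each group on C2? Do the two carbonyl members stay close to each other, and the other two? And what changes from member to member along with that climb?

For the numbers that come, here the level is ωB97M-V/def2-TZVP//B3LYP-D3(BJ)/def2-SVP in the gas phase, energies are told in electronic energy and a barrier is measured from the separated molecules, save where something else is named. In the calculation, the barrier in electronic energy above the separated molecules at ωB97M-V/def2-TZVP//B3LYP-D3(BJ)/def2-SVP in the gas phase for the methoxycarbonyl member, 17.9 kcal/mol, is higher than that for the hydrogen member, 16.7 kcal/mol. Setting the other two members side by side, the barrier in electronic energy above the separated molecules at ωB97M-V/def2-TZVP//B3LYP-D3(BJ)/def2-SVP in the gas phase for the acetyl member, 17.4 kcal/mol, is higher than that for the methyl member, 13.7 kcal/mol. Across the four, the computed values span a range of 4.2 kcal/mol between the lowest and the highest value of the barrier in electronic energy above the separated molecules at ωB97M-V/def2-TZVP//B3LYP-D3(BJ)/def2-SVP in the gas phase in the series.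

Those are the heights of the climb. The next thing to look at is the far end of the reaction, the product side, with each molecule relaxed on its own. Now the computed reaction energies. In rising order of the reaction energy in electronic energy between the separate, relaxed molecules of the two sides at ωB97M-V/def2-TZVP//B3LYP-D3(BJ)/def2-SVP in the gas phase: the methyl member, -59.8 kcal/mol; the hydrogen member, -58.5 kcal/mol; the acetyl member, -49.8 kcal/mol, and the methoxycarbonyl member, -49.1 kcal/mol, about the same.

Does the reaction energy go along with the barrier here?

Among the four members, in every pair that differs in both, the lower barrier in electronic energy above the separated molecules at ωB97M-V/def2-TZVP//B3LYP-D3(BJ)/def2-SVP in the gas phase goes with the lower reaction energy between the separate, relaxed molecules of the two sides.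

From here on the view is inside the transition state, and the charges are IAO charges and the bond orders are of Wiberg's kind, in the IAO basis, at B3LYP-D3(BJ)/def2-SVP. How far have C2-C9 and N8-C4 come at that point? The transition state is early in all four members. With the carbonyl pair, on average the two forming bonds stand at 29% of their change in bond order at the transition state of the methoxycarbonyl member, and on average the two forming bonds stand at 28% of their change in bond order at the transition state of the acetyl member. For the hydrogen and methyl pair, on average the two forming bonds stand at 25% of their change in bond order at the transition state of the hydrogen member, and on average the two forming bonds stand at 25% of their change in bond order at the transition state of the methyl member.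

How evenly do the two forming bonds share that change? In rising order of the synchronicity at the transition state: the hydrogen member, 0.82, and the methyl member, 0.82, about the same; the acetyl member, 0.89, and the methoxycarbonyl member, 0.89, about the same.

Now the charges, one atom at a time, starting with C2, the carbon that bears the group. In rising order of the charge on C2 at the transition state: the hydrogen member, -0.29 e; the methoxycarbonyl member, -0.17 e, and the acetyl member, -0.16 e, about the same; the methyl member, -0.12 e. Across the ring from it stand the two alkyne carbons, and the two members compared at the start of the barriers serve as a sample. In the hydrogen member the calculation shows a charge of -0.24 e on C9 at the transition state of the hydrogen member and a charge of -0.06 e on C4. The methoxycarbonyl member has a charge of -0.23 e on C9 at the transition state of the methoxycarbonyl member and a charge of -0.05 e on C4.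

That leaves N8, the atom drawn with the minus charge in the diazo compound, the one that takes up the new bond to C4. In rising order of the charge on N8 at the transition state: the methyl member, -0.12 e, and the hydrogen member, -0.11 e, about the same; the acetyl member, -0.08 e, and the methoxycarbonyl member, -0.07 e, about the same.

Does the charge on N8 at the transition state go along with the barrier?

Among the four members, in every pair that differs in both, the lower barrier in electronic energy above the separated molecules at ωB97M-V/def2-TZVP//B3LYP-D3(BJ)/def2-SVP in the gas phase goes with the more negative charge on N8 at the transition state; in one further pair the barrier differs though that charge does not.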